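The forecaster thought at once of a sigmatropic shift of an allyl vinyl ether through a cyclic arrangement of the reacting atoms. The structures themselves say this much: in `Clc1cccc(/[CH:3]=[CH:9]\[CH2:5][O:2][CH:8]=[CH2:1])c1` the oxygen O2 links the vinyl unit made of C8 and C1 to the allylic chain made of C5, C9 and C3, and C3 carries the chlorophenyl ring. In `Clc1cccc([C@@H:3]([CH2:1][CH:8]=[O:2])[CH:9]=[CH2:5])c1` the bond C1-C3 forms, O2-C5 breaks, C8 has become the carbon of an aldehyde, and C9 and C5 make up a terminal vinyl group.

On the height of the barrier the forecaster reasoned from two effects of the aryl group. It thought that a conjugating group on C3 would stabilise the radical or polar character developing there, and that this should make the reaction somewhat easier than in the unsubstituted parent. Against this, the forecaster argued that the cis double bond would force the aryl group into a pseudoaxial place in the chair, and it expected the cost of that to cancel the electronic benefit roughly. The chlorine was thought to be too remote from the reacting atoms to count. The forecaster concluded that the barrier should be close to that of an ordinary, unactivated ether of this kind.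

On the geometry, the forecaster reasoned that the aryl group would tolerate such character at the benzylic carbon, so it expected a somewhat dissociative arrangement. The carbon-oxygen bond should by then be stretched considerably, while the new carbon-carbon bond would still be long. The forecaster judged that these two distances would place the transition state roughly midway between the two sides.

The optimised saddle point is a chair in which the reacting atoms form a ring of six, and it carries a single imaginary frequency of 398i cm-1. Its forming bond appears as C1-C3 at 2.41 Å at the transition state. For this distance, the forecast of 2.32 Å for C1-C3 came out 0.09 Å too short, which counts as a hit. The bond to oxygen starts as O2-C5 at 1.42 Å at the reactant end of the path, and the saddle point has O2-C5 at 1.97 Å at the transition state. The forecast of 1.98 Å for O2-C5 came out 0.01 Å too long, which counts as a hit.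

How far the two bonds have come is a matter of bond orders; here charges are IAO charges and bond orders are Wiberg bond orders in the IAO basis, at B3LYP-D3(BJ)/def2-SVP. By that count C1-C3 stands at 30% of its change in bond order at the transition state, and O2-C5 stands at 59% of its change in bond order. In the same terms, on average the two forming and breaking bonds stand at 44% of their change in bond order. On the position along the path, the blind forecast that the transition state would be central holds: the transition state is central.

The energy remains, and a convention is needed for it: energies are given in electronic energy at ωB97M-V/def2-TZVP//B3LYP-D3(BJ)/def2-SVP in the gas phase, unless something else is named, and a barrier is counted from the reactant at its lowest located minimum. The product side is described by a reaction energy in electronic energy between the separate, relaxed molecules of the two sides at ωB97M-V/def2-TZVP//B3LYP-D3(BJ)/def2-SVP in the gas phase that comes to -15.8 kcal/mol. The geometry's own functional yields a barrier of 30.6 kcal/mol in electronic energy above the reactant at its lowest located minimum at B3LYP-D3(BJ)/def2-SVP in the gas phase. The reference calculation arrives at a barrier of 36.0 kcal/mol in electronic energy above the reactant at its lowest located minimum at ωB97M-V/def2-TZVP//B3LYP-D3(BJ)/def2-SVP in the gas phase. Regarding this height, the blind forecast of 28.0 kcal/mol for the barrier in electronic energy above the reactant at its lowest located minimum at ωB97M-V/def2-TZVP//B3LYP-D3(BJ)/def2-SVP in the gas phase came out 8.0 kcal/mol too low.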